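To the forecaster, the first thing to notice in this step was the bridge that spans a six-membered carbon ring. As drawn, the step runs `O=[N+]([O-])c1ccc([C:3]2=[CH:7][C@H:9]3[O:8][C:4](=O)[C@:10]2(Cl)[CH:1]=[CH:11]3)cc1>>O=[C:4]=[O:8].O=[N+]([O-])c1ccc(-[c:3]2[c:10](Cl)[cH:1][cH:11][cH:9][cH:7]2)cc1`. The ring of the reactant is made of C3, C7, C9, C11, C1 and C10. C3 carries the nitrophenyl group and is double-bonded to C7, and C1 and C11 form the second double bond of the ring. C10 holds no hydrogen: it is bonded to C1, C3, C4 and the chlorine. C7, C9, C1 and C11 carry one hydrogen each. The bridge joins C10 to C9 through two atoms, C4, which also bears the carbonyl oxygen, and the ring oxygen O8. C10-C4 and C9-O8 are the bonds that must break. The bridge leaves as carbon dioxide, and the same six carbons stand in a benzene ring on the product side, with the nitrophenyl group on C3 and the chlorine on C10. As drawn, from left to right, this step is a retro-Diels-Alder loss of carbon dioxide from the bicyclic adduct of a 2-pyrone and an alkyne.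

The forecaster pictured a single motion in which both bonds would break together. It reasoned that C9 and C10 would rehybridise as the bridge left. It thought the ring would become a benzene ring. The forecaster argued that a benzene ring and a stable linear molecule would make a very strong driving force. The forecaster judged that the chlorine on C10 would stabilise the character developing at that carbon. The nitrophenyl group on C3 should extend conjugation over the forming ring and should lower the energy of the transition state. The forecaster reasoned that nothing in the structure would hinder the motion. Such a driving force should put the transition state early, on the reactant side. Both bonds should then be only moderately stretched at that point. The forecaster assumed that the ester linkage of the bridge would make the two bonds unequal. The forecaster expected the weaker and more polar C9-O8 to be stretched further than C10-C4. The forecaster concluded with one figure for the barrier and one distance for each of the two bonds.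

The energies come next. The level is ωB97M-V/def2-TZVP//B3LYP-D3(BJ)/def2-SVP in the gas phase and the energies are given in electronic energy, unless something else is named; a barrier is counted from the reactant at its lowest located minimum. The path has a single stage. For the step from end to end, the calculation has a reaction energy of -48.2 kcal/mol in electronic energy between the separate, relaxed molecules of the two sides at ωB97M-V/def2-TZVP//B3LYP-D3(BJ)/def2-SVP in the gas phase. The climb to the transition state comes out as a 17.7 kcal/mol barrier in electronic energy above the reactant at its lowest located minimum at ωB97M-V/def2-TZVP//B3LYP-D3(BJ)/def2-SVP in the gas phase. The blind forecast of 27.0 kcal/mol for the barrier in electronic energy above the reactant at its lowest located minimum at ωB97M-V/def2-TZVP//B3LYP-D3(BJ)/def2-SVP in the gas phase lies 9.3 kcal/mol over the calculated value.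

The geometry of the bridge is the next matter. The optimised structures trace C10-C4 from a C10-C4 distance of 1.57 Å at the reactant end of the path to a C10-C4 distance of 1.80 Å at the transition state. The forecast of 2.15 Å for C10-C4 is 0.35 Å longer than the calculated value. In the other breaking bond, the optimised structures have a C9-O8 distance of 1.47 Å at the reactant end of the path and then a C9-O8 distance of 1.88 Å at the transition state. The forecast of 2.30 Å for C9-O8 is 0.42 Å longer than the calculated value.

There remains the look of the transition state as a whole. For the electronic side of that question, the bond orders are of Wiberg's kind, in the IAO basis and the charges are IAO charges, at B3LYP-D3(BJ)/def2-SVP. At the saddle point, the two bonds that hold the bridge show a bond order of 0.60 for C10-C4 at the transition state and a bond order of 0.47 for C9-O8. Within the departing atoms, the calculation has a bond order of 1.40 for O8-C4. The ring bonds at C10 come to a bond order of 1.10 for C10-C1 and a bond order of 1.06 for C10-C3. Those at C9 come to a bond order of 1.15 for C11-C9 and a bond order of 1.17 for C9-C7. The remaining two ring bonds carry a bond order of 1.73 for C1-C11 and a bond order of 1.65 for C3-C7. C10-C4 has covered 31% of the way to its product bond order, and C9-O8 has covered 47% of the way to its product bond order. Set side by side, at the transition state, C10-C4 is less advanced than C9-O8. The two breaking bonds have made 39% of their change in bond order on average at the transition state. The blind forecast that the transition state would be early holds: the transition state is early.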